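The bonds to be made and broken, by their atom labels, come straight off the drawn reaction: `C[C@@]1(C2CC2)C[C@:9]2(C)[N:7]=[CH:6][C@H:8]1[N:3]=[N:2]2>>C[C@@]1(C2CC2)C[C:9](C)=[N:7][CH:6]=[CH:8]1.[N:3]#[N:2]`. As drawn, from left to right, this step is a retro-Diels-Alder loss of dinitrogen from the bicyclic adduct of an azine and an alkene.

Two bonds break, C9-N2 and N3-C8, and no bond forms between atoms that stand apart in the reactant. The reactant is a bicycle with C9 and C8 as its bridgeheads. Three two-atom bridges link them: N7 and C6 joined by a double bond, N2 and N3 joined by a double bond, and a third bridge with a methylene on the C9 side and, on the C8 side, a carbon that carries a methyl and a cyclopropyl group. C9 carries a methyl group, and C8 and C6 carry one hydrogen each. On the product side stand two molecules. One is dinitrogen, made of N2 and N3, with the N2-N3 bond drawn triple where the reactant draws it double. The other is a six-membered ring holding N7 as its one nitrogen. In that ring C9-N7 rises to a double bond, C8-C6 rises to a double bond, and C6-N7 drops to a single bond.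

The energies are electronic, in the gas phase; each reaction energy is taken between the separate, relaxed molecules of the two sides; one set of geometries, optimised at B3LYP-D3(BJ)/def2-SVP, serves both levels. From B3LYP/def2-SVP to B3LYP-D3(BJ)/def2-SVP this step's reaction energy goes from -38.4 kcal/mol to -32.7 kcal/mol; the shift is +5.7 kcal/mol. Among the 538 steps counted for this class, the median shift is +5.4 kcal/mol and eight of ten fall between +4.8 kcal/mol and +5.9 kcal/mol; among those counted, this step lies inside that span. With a further step of this class in hand, the reaction energy at B3LYP-D3(BJ)/def2-SVP is estimated as the one at B3LYP/def2-SVP plus 5.4 kcal/mol, usually to within 0.6 kcal/mol (how far the span above reaches from its median); that margin is on the change of level alone. This step by the rule: -38.4 kcal/mol plus 5.4 kcal/mol comes to -33.0 kcal/mol, where B3LYP-D3(BJ)/def2-SVP gives -32.7 kcal/mol, 0.3 kcal/mol away, inside the margin.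

How often such an estimate holds was counted on some computed cases of the class; for further cases it may hold less often.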